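`C[Si](C)(C)[C:7]1=[CH:10][CH2:8][CH:9]=[CH:1][CH2:6]1>>C[Si](C)(C)[c:7]1[cH:10][cH:8][cH:9][cH:1][cH:6]1.[H][H]`

`F[C:7]1=[CH:10][CH2:8][CH:9]=[CH:1][CH2:6]1>>F[c:7]1[cH:10][cH:8][cH:9][cH:1][cH:6]1.[H][H]`

Each of the two reactions drawn here, read from left to right, is a loss of dihydrogen from a cyclohexa-1,4-diene to an arene.

The trimethylsilyl member and the fluoro member share one six-membered carbon ring with two carbon-carbon double bonds. In each reactant the ring runs C7, C10, C8, C9, C1, C6 and back to C7, with the double bonds at C10-C7 and C1-C9. C6 and C8 are the two methylene carbons, separated by C7 and C10 on one side and by C1 and C9 on the other. In both members two bonds break, H8-C8 and C6-H6, and one new bond forms, H8-H6, which joins one hydrogen from each methylene carbon. C6 and C8 each keep their remaining hydrogen, and the ring keeps all six of its carbons. The one group that is changed stands on C7: a trimethylsilyl group, attached through silicon, in the trimethylsilyl member, and a fluorine atom in the fluoro member. C7 holds no bond to either departing hydrogen. It is directly bonded to C6, which loses H6, and it is separated from C8 by C10. The products are dihydrogen and an arene, trimethylsilylbenzene from the trimethylsilyl member and fluorobenzene from the fluoro member.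

For either member a barrier is the height above the reactant at its lowest located minimum; one set of geometries, from B3LYP-D3(BJ)/def2-SVP, serves both levels; a gap is called only where it is larger than 1.0 kcal/mol; all barriers here are electronic energies in the gas phase. The trimethylsilyl member comes to a barrier of 48.7 kcal/mol at M06-2X/def2-TZVP, the fluoro member to one of 54.5 kcal/mol; the trimethylsilyl member's is the lower by 5.8 kcal/mol. At ωB97M-V/def2-TZVP the calculation gives 48.0 kcal/mol for the trimethylsilyl member and 53.7 kcal/mol for the fluoro member; the gap is 5.7 kcal/mol, and the lower barrier is the trimethylsilyl member's. Between M06-2X/def2-TZVP and ωB97M-V/def2-TZVP the two barriers move by -0.7 kcal/mol (the trimethylsilyl member) and -0.8 kcal/mol (the fluoro member); with its sign, as the fluoro member's barrier less the trimethylsilyl member's, the gap reads +5.8 kcal/mol and then +5.7 kcal/mol: a move of 0.1 kcal/mol. Among 107 counted pairs that 71 reactions of the class form, by size, the median move is 0.6 kcal/mol for a barrier and 0.2 kcal/mol for a gap, and eight gaps of ten move by 0.4 kcal/mol or less; among the 44 pairs with a called gap at M06-2X/def2-TZVP the order is the same at ωB97M-V/def2-TZVP for 41, the other way round for none and too close to call for 3; the count holds this pair too. Should a further pair of this class come up, take the gap at M06-2X/def2-TZVP as the estimate of the gap at ωB97M-V/def2-TZVP, usually to within 0.4 kcal/mol; a barrier by itself moves by 0.6 kcal/mol in the median, at least twice as far as a gap (0.2 kcal/mol); none of these numbers says how accurate either level is. This pair's gap moves by 0.1 kcal/mol, within the 0.4 kcal/mol that eight of ten keep; the trimethylsilyl member has the lower barrier at M06-2X/def2-TZVP and at ωB97M-V/def2-TZVP alike: the order holds.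

How often such an estimate holds was counted on some computed cases of the class; for further cases it may hold less often.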